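`N#C[C:2]([CH:4]=[CH2:6])=[CH2:8].CC(=O)/[CH:7]=[CH:5]/Cl`

Let us start at the board with the bonds. C6-C5 forms and C8-C7 forms, and with them a ring closes. Within the diene, C6-C4 drops to a single bond and C2-C8 drops to a single bond, while C4-C2 rises to a double bond. In the other molecule, C5-C7 drops to a single bond.

Now the molecules themselves. The diene is `N#C[C:2]([CH:4]=[CH2:6])=[CH2:8]`, with the cyano group on C2, an inner carbon of the chain, and with C6 and C8 as its two methylene ends. Its partner is `CC(=O)/[CH:7]=[CH:5]/Cl`: the acetyl group stands on C7 and the chlorine on C5. We draw the product as `CC(=O)[C@@H:7]1[CH2:8][C:2](C#N)=[CH:4][CH2:6][C@H:5]1Cl`, a cyclohexene in which the carbon that bears the acetyl group is joined to C8 and the carbon that bears chlorine is joined to C6.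

At the saddle point the reacting atoms form a ring of six atoms; the diene is s-cis there and the approach is endo. This saddle point and the minima on both sides of it are optimised at B3LYP-D3(BJ)/def2-SVP in the gas phase, and every other level we write up today is a single point on those geometries.

What do we want to know? How high is the barrier, and how far does that number differ when we take the same structures to another level?

Before any energy goes on the board, we fix the convention: barriers are counted from the separated molecules; unless something else is named they are given in electronic energy, in the gas phase, at B3LYP-D3(BJ)/def2-SVP.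

We write the shifts down one level at a time, beginning with the level whose name differs from the geometry's own in the dispersion term alone: in electronic energy in the gas phase, the change from B3LYP-D3(BJ)/def2-SVP to B3LYP/def2-SVP//B3LYP-D3(BJ)/def2-SVP raises the barrier, counted from the separated molecules, by 12.2 kcal/mol. We put that term back and go through the basis sets. For the next entry, in electronic energy in the gas phase, the change from B3LYP-D3(BJ)/def2-SVP to B3LYP-D3(BJ)/6-31G(d)//B3LYP-D3(BJ)/def2-SVP moves the barrier, counted from the separated molecules, by 0.1 kcal/mol, which counts as about the same. For the one after it, in electronic energy in the gas phase, the change from B3LYP-D3(BJ)/def2-SVP to B3LYP-D3(BJ)/def2-TZVP//B3LYP-D3(BJ)/def2-SVP raises the barrier, counted from the separated molecules, by 4.2 kcal/mol. The remaining level changes both parts of its name, and in electronic energy in the gas phase, the change from B3LYP-D3(BJ)/def2-SVP to M06-2X/6-311+G(d,p)//B3LYP-D3(BJ)/def2-SVP raises the barrier, counted from the separated molecules, by 3.6 kcal/mol.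

With the shifts on the board we fill in the barriers themselves beside them, in one line and in that same order of levels: the barrier in electronic energy above the separated molecules in the gas phase, always with the saddle point and the minima on both sides as optimised at B3LYP-D3(BJ)/def2-SVP, comes to 9.9 kcal/mol at B3LYP-D3(BJ)/def2-SVP, 22.1 kcal/mol at B3LYP/def2-SVP, 9.8 kcal/mol at B3LYP-D3(BJ)/6-31G(d), 14.1 kcal/mol at B3LYP-D3(BJ)/def2-TZVP and 13.4 kcal/mol at M06-2X/6-311+G(d,p).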